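As drawn, the reacting atoms carry amino and hydroxyl groups: `N[C:1](=N/[C:9](O)=[CH:2]/O)[NH2:7]>>N[C:1]1=N[C:9]1(O)[CH:2](O)[NH2:7]`. The steps of one class all share one pattern of changing bonds between the same elements; in this step a carbon-carbon bond forms, a carbon-nitrogen bond forms, a carbon-nitrogen bond breaks and a carbon-carbon double bond becomes a single bond; the members are steps that start from one molecule, taken from two public data sets and computed anew. The class takes in which changing bonds share an atom and leaves out all else in a structure; in size the members go up to 10 non-hydrogen atoms.

The reactant `N[C:1]([NH2:7])=N/[C:9](O)=[CH:2]/O` is a guanidine. C1 carries two amino groups, one of them N7, and a double bond to a third nitrogen. That third nitrogen is bonded to C9, one end of a carbon-carbon double bond. C9 bears a hydroxyl group, and C2, the other end of the double bond, bears a hydroxyl group and a hydrogen. C1 and C9 are linked through the one nitrogen between them, while N7 and C2 stand four bonds apart. In the step, C1-N7 breaks and N7-C2 forms: the amino group N7 changes its carbon. C9-C1 forms and closes a ring through the nitrogen between these two carbons, and C9-C2 drops to a single bond. At the saddle point the reacting atoms form a ring of four atoms. New in the product `N[C:1]1=N[C:9]1(O)[CH:2]([NH2:7])O` is a three-membered ring of C1, C9 and that nitrogen. In it C1 bears one amino group, C9 bears its hydroxyl group and C2, and C2 bears a hydroxyl group, a hydrogen and N7.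

Gas phase, electronic energies, barriers from the minimum at the reactant end of the path; the geometries come from B3LYP-D3(BJ)/def2-SVP. Between M06-2X/def2-TZVP and ωB97M-V/def2-TZVP this step's barrier moves by -1.1 kcal/mol: from 87.2 kcal/mol to 86.1 kcal/mol. The 182 steps of its class computed alike show -1.1 kcal/mol in the median for that change, eight of ten between -2.2 kcal/mol and -0.2 kcal/mol: this step lies inside that span. What carries over to a next step computed alike is the barrier at M06-2X/def2-TZVP plus the class's median, with an allowance of 1.1 kcal/mol, as an estimate of the barrier at ωB97M-V/def2-TZVP: the sum lay that near in eight of ten or more of the steps counted. If nothing is added, this step's barrier at M06-2X/def2-TZVP is 1.1 kcal/mol off the one at ωB97M-V/def2-TZVP; the class's median added gives a sum of 86.1 kcal/mol, 0.0 kcal/mol away: within the allowance. The 182 steps counted include this step.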